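`[BH3-:7][NH3+:8].C[C:6](CF)=[O:1]>>[BH2:7][NH2:8].C[C@H:6](CF)[OH:1]`

`[BH3-:7][NH3+:8].C[C:6](CC1OCCO1)=[O:1]>>[BH2:7][NH2:8].C[C@@H:6](CC1OCCO1)[OH:1]`

One class holds both reactions shown: taken from left to right as drawn, either one is a transfer of two hydrogens from an amine borane to a carbonyl group.

What stays the same in both: the left-hand side is the amine borane plus a ketone, and the right-hand side is a boron-nitrogen molecule plus a secondary alcohol. The amine borane has three hydrogens on B7 and three on N8, with a formal minus on B7 and a formal plus on N8. The boron-nitrogen molecule on the right has two hydrogens on each of these atoms and no formal charges. Bonds on the right that the left lacks: H7-C6 forms and H8-O1 forms. Bonds that are gone: B7-H7 breaks and H8-N8 breaks. C6-O1 drops to a single bond. The one changed group hangs on the methylene carbon bonded to C6. In the fluoro member it is a single fluorine atom. In the 1,3-dioxolan-2-yl member it is a five-membered ring of three carbons and two oxygens, attached through the ring carbon between the two oxygens. On both sides of both reactions, the group is on that methylene carbon, so one carbon lies between the group and C6.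

Which member has the lower, that is the more negative, reaction energy is said only for differences above 1.0 kcal/mol; gas phase and electronic energy are common to the four reaction energies; the structures of reactants and products were optimised once, at B3LYP-D3(BJ)/def2-SVP, and both levels use them; a reaction energy is, for both members, the difference between the separate, relaxed molecules of the two sides, left-hand side subtracted from right-hand side.

Taken at B3LYP-D3(BJ)/def2-SVP, the reaction energy is -21.4 kcal/mol in the fluoro member's case and -21.0 kcal/mol in the 1,3-dioxolan-2-yl member's; the two differ by 0.4 kcal/mol: too close to call.

The reaction energies at B3LYP-D3(BJ)/def2-TZVP are -22.1 kcal/mol (the fluoro member) and -20.5 kcal/mol (the 1,3-dioxolan-2-yl member); the two differ by 1.6 kcal/mol, with the fluoro member the lower.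

The difference, the 1,3-dioxolan-2-yl member's reaction energy less the fluoro member's, is what a formal exchange would cost or give: the 1,3-dioxolan-2-yl member's reaction forwards together with the fluoro member's backwards.

The step from B3LYP-D3(BJ)/def2-SVP to B3LYP-D3(BJ)/def2-TZVP changes the reaction energy of the fluoro member by -0.7 kcal/mol and that of the 1,3-dioxolan-2-yl member by +0.5 kcal/mol; the difference between the two changes by 1.2 kcal/mol, from +0.4 kcal/mol to +1.6 kcal/mol.

For 271 pairs from 249 reactions of the class, the median sizes are 0.5 kcal/mol for the shift of a reaction energy and 0.4 kcal/mol for the change of a difference; in eight pairs out of ten the change stays at 1.0 kcal/mol or less; of 198 pairs with a lower member at B3LYP-D3(BJ)/def2-SVP, that member is still the lower at B3LYP-D3(BJ)/def2-TZVP in 187, the other one in none, and the call is too close in 11; this pair was itself counted.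

For one more pair from the class, estimate the difference at B3LYP-D3(BJ)/def2-TZVP by the one at B3LYP-D3(BJ)/def2-SVP; eight times out of ten the two lie within 1.0 kcal/mol; in 187 of the 198 ranked pairs the lower member stays the same; one reaction energy alone shifts by 0.5 kcal/mol in the median, more than the 0.4 kcal/mol of a difference but short of double; whether either level is right in itself, these counts do not say.

The rule, applied to this pair, misses by 1.2 kcal/mol, outside the 1.0 kcal/mol allowed; no ranking can be given at B3LYP-D3(BJ)/def2-SVP; at B3LYP-D3(BJ)/def2-TZVP the fluoro member is the lower.

How often such an estimate holds was counted on some computed cases of the class; for further cases it may hold less often.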